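Both channels begin with the same reactant, `O[CH2:7][N+:1]([O-:4])=[CH2:8]`. In it N1 carries a formal positive charge and holds three neighbours: the oxide oxygen O4 with its formal negative charge, the methylene carbon C8 through a double bond, and the hydroxymethyl carbon C7 through a single bond. In both channels C7-N1 breaks, and in both the reacting atoms form a ring of three atoms at the transition state. The hydroxymethyl group leaves nitrogen for one of nitrogen's two other neighbours.

Where does C7 go? In channel 1 it goes to oxygen: C7-O4 forms, and the product is `O[CH2:7][O:4][N:1]=[CH2:8]`, in which O4 bridges C7 and N1. In channel 2 it goes to carbon: C7-C8 forms, and the product is `O[CH2:7][CH2:8][N:1]=[O:4]`, in which C8-N1 drops to a single bond and N1-O4 rises to a double bond. What is open: how far apart are the atoms at each saddle point, how far has each bond changed there, and how high is each barrier?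

What does the saddle point of channel 1 look like? The optimised structure has 2.12 Å for C7-O4 and 2.13 Å for C7-N1 at the transition state of channel 1. For the shares of change, the bond orders are of Wiberg's kind, in the IAO basis, at B3LYP-D3(BJ)/def2-SVP on the data set's geometries. On the two bonds of the three-membered ring: C7-O4 stands at 24% of its change in bond order at the transition state of channel 1, and C7-N1 stands at 72% of its change in bond order. In the comparison of the two, at the transition state of channel 1, C7-N1 is further along than C7-O4.

What does the saddle point of channel 2 look like? Here the calculation finds 2.28 Å for C7-C8 and 2.07 Å for C7-N1 at the transition state of channel 2. On the shares of change: C7-C8 stands at 32% of its change in bond order, and C7-N1 stands at 66% of its change in bond order. Set side by side, at the transition state of channel 2, C7-C8 is less advanced than C7-N1.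

Where does each saddle point stand between its two sides? By the computed bond orders, the transition state is central in both channels.

How high are the barriers? A word on the energies: what follows is electronic energy at B3LYP-D3/TZVP in the gas phase wherever nothing else is named, with each barrier counted from the reactant as the data set optimised it on its own. The energies are the RGD1 data set's own, at B3LYP-D3/TZVP; the set assigned each saddle point to its reaction with a trained classifier and reports no path followed from any of them at a DFT level; bond orders and charges are ours, at B3LYP-D3(BJ)/def2-SVP on the data set's geometries. In the calculation, from channel 1 to channel 2 the barrier in electronic energy at B3LYP-D3/TZVP in the gas phase (above the reactant as the data set optimised it on its own) goes down by 4.8 kcal/mol, from 59.2 kcal/mol to 54.4 kcal/mol. As the verdict, channel 2 has the lower barrier of the two channels told here.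

How do the two product sides compare? The computed values say that the reaction energy in electronic energy at B3LYP-D3/TZVP in the gas phase (between the molecules of the two sides, each as the data set optimised it on its own) on channel 2, 6.4 kcal/mol, is higher than that on channel 1, -5.8 kcal/mol.

What sets the two saddle points apart in the bond that both channels break? In its share of change, the share of its change in bond order that C7-N1 has made at the transition state of channel 1, 72%, is larger than that at the transition state of channel 2, 66%. In its length, C7-N1 at the transition state of channel 2, 2.07 Å, is shorter than that bond at the transition state of channel 1, 2.13 Å.

Does the C7-N1 distance at the transition state go along with the barrier in this pair?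

In this pair the lower barrier in electronic energy at B3LYP-D3/TZVP in the gas phase goes with the shorter C7-N1 distance at the transition state.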